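The bonds to look at in `COc1ccc([C:3]2=[CH:8][CH2:9][C:4](=[O:5])[C@@H:2]2C)cc1>>COc1ccc(/[C:3]([CH:8]=[CH2:9])=[CH:2]\C)cc1.[C-:4]#[O+:5]` are C9-C4 and C2-C4: both break. Does any new bond have to form between atoms that start apart? None does, and every other change is a change of order between atoms already joined.

What do you have on the left? Read the drawing atom by atom. C3, C8, C9, C4 and C2 close a ring of five atoms. C4 carries O5 as a ketone, and its two ring neighbours are C9 and C2. C9 is a methylene. C2 bears a methyl group and one hydrogen, and it is a stereocentre. C3 bears the para-methoxyphenyl ring and is double-bonded to C8.

What becomes of C4 once both of its ring bonds are gone? It leaves with O5 as carbon monoxide, `[C-:4]#[O+:5]`. C4-O5 is drawn double in the ketone and triple in the small product.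

And what is left of the ring? An open chain of four carbons: C9 joined to C8, C8 to C3, C3 to C2. C9-C8 rises to a double bond, C3-C2 rises to a double bond, and C8-C3 drops to a single bond. You now have the diene `[CH2:9]=[CH:8]/[C:3](=[CH:2]/C)c1ccc(OC)cc1`. C9 is its terminal methylene, C3 still holds the aryl ring, and C2 still holds the methyl group but is a stereocentre no longer. The aryl ring and its methoxy group take part in none of these bond changes. One molecule becomes two, and nothing comes in from outside.

How high is the pass between these two ends?

No structure was relaxed in a solvent: each number there rests on single points at the gas-phase geometries and is set against the gas phase; energies are electronic, at B3LYP-D3(BJ)/def2-SVP, the barrier counted from the minimum at the reactant end of the path; 0.5 kcal/mol or less counts as about the same. The calculation gives the loss of carbon monoxide from this ring a barrier of 53.7 kcal/mol in the gas phase. In acetonitrile the conductor-like model raises the barrier by 2.1 kcal/mol and SMD raises it by 3.4 kcal/mol. In toluene the conductor-like model raises the barrier by 1.2 kcal/mol and SMD raises it by 2.5 kcal/mol. Acetonitrile leaves the barrier 0.9 kcal/mol above where toluene leaves it, both in the conductor-like model. Charges are IAO charges. The labelled atoms are the ring atoms C2, C3, C4, C8 and C9 together with the ketone oxygen O5, and at them C9-C4 and C2-C4 break, C9-C8 and C3-C2 rise to double bonds, C8-C3 drops to a single bond, and C4-O5 goes from drawn double to drawn triple. Signs aside, the labelled atoms bear 0.38 e less charge at the transition state than at the reactant end of the path. In every 100 steps computed alike whose labelled atoms bear over 0.10 e less charge, signs aside, at the transition state, acetonitrile in the conductor-like model lowers the barrier in 31, raises it in 34 and leaves it about the same in 35: this step belongs to the 34 with the higher barrier; in SMD acetonitrile raises this step's barrier.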